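The forecaster thought this step looked like hard work: two carbonyl groups would have to join into a ring while a hydrogen walked to the neighbouring carbon. Partner A is `[CH3:5][CH:3]=[O:7]`, which bears C3, C5, O7 and H5, and partner B is `[O:4]=[C:1](O)O`, which bears C1 and O4. Partner A brings a methyl carbon, C5, joined to its carbonyl carbon, C3, and partner B brings a carbonyl carbon, C1, that carries two hydroxyl groups. The product is a five-membered ring of C1, O4, C5, C3 and O7, with both hydroxyl groups still on C1. Three new bonds form: C3-H5, C5-O4 and C1-O7. C5-H5 breaks, while C1-O4 and C3-O7 each drop to a single bond.

The forecaster judged a hydrogen shift between adjacent carbons to be the most awkward kind. It expected the hydrogen to have to sit over the middle of the carbon-carbon bond while both new carbon-oxygen bonds closed the ring. The forecaster reasoned that nothing in either partner was arranged to help. It argued that the hydroxyl groups would slightly deactivate C1, that the hydrogens on C5 would lack acidity (a mistake, since they are the aldehyde's mildly acidic, enolisable α hydrogens), and that no acid or base would be on hand to shuttle the proton. The forecaster concluded that the barrier would stand well above those of ordinary pericyclic additions. It expected C1-O7 to be formed to a good extent at the crest yet still long. The forecaster reasoned that a hydrogen bridging the two carbons would need C3-H5 substantially formed. It concluded that the transition state would be late, with the bridging hydrogen nearly in place.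

Now for what the calculation gives. What follows is electronic energy at ωB97M-V/def2-TZVP on geometries from B3LYP-D3(BJ)/def2-SVP in the gas phase wherever nothing else is named, with each barrier counted from the complex of the two partners. The climb for this step comes out as a 77.9 kcal/mol barrier in electronic energy above the complex of the two partners at ωB97M-V/def2-TZVP//B3LYP-D3(BJ)/def2-SVP in the gas phase. The blind forecast of 65.0 kcal/mol for the barrier in electronic energy above the complex of the two partners at ωB97M-V/def2-TZVP//B3LYP-D3(BJ)/def2-SVP in the gas phase was 12.9 kcal/mol too low. For the step as a whole, the calculation has a reaction energy in electronic energy between the minima at the two ends of the path at ωB97M-V/def2-TZVP//B3LYP-D3(BJ)/def2-SVP in the gas phase that comes to 10.6 kcal/mol.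

The crest of the path carries a single imaginary frequency of 828i cm-1. Of the stretching of the four forming and breaking bonds in the imaginary mode, C5-H5 makes up 70%. The travelling hydrogen is the place to start on the geometry, and its old bond and its new one both matter to a chemist drawing the arrows. The optimised structure has a C5-H5 distance of 1.70 Å at the transition state, against a C5-H5 distance of 1.10 Å at the reactant end of the path. At its destination the saddle point has a C3-H5 distance of 1.22 Å at the transition state, against a C3-H5 distance of 1.10 Å at the product end of the path. The blind forecast of 1.40 Å for C3-H5 at the transition state was 0.18 Å too long.

Next comes the closing of the ring. At C5 the structure has a C5-O4 distance of 1.98 Å, against a C5-O4 distance of 1.42 Å at the product end of the path. At C1 the saddle point has a C1-O7 distance of 2.28 Å at the transition state, against a C1-O7 distance of 1.41 Å at the product end of the path. The blind forecast of 1.80 Å for C1-O7 at the transition state was 0.48 Å too short.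

That leaves the question of how the four bonds share out the work at the crest. The bond orders are of Wiberg's kind, in the IAO basis and the charges are IAO charges, at B3LYP-D3(BJ)/def2-SVP. C5-H5 has made 76% of its change in bond order at the transition state, and C3-H5 has made 67% of its change in bond order. C5-O4 has made 34% of its change in bond order, and C1-O7 has made 18% of its change in bond order. On average the four forming and breaking bonds stand at 49% of their change in bond order, with a synchronicity of 0.69 at the transition state. Along the path the bonds change in one stage. The blind forecast that the transition state would be late does not hold: the saddle point is central.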